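Start with the drawing: `C[C:5](C)(/[CH:2]=[CH:4]/c1ccccc1)[S:9][C:6]#[N:7]>>C[C:5](C)=[CH:2][C@@H:4](c1ccccc1)[N:7]=[C:6]=[S:9]`. C5 carries two methyl groups and the sulfur S9. C4 carries the phenyl ring and one hydrogen, and C2, between them, carries one hydrogen. S9 is tied to C6, and C6 is tied to N7 by a triple bond, which makes up the cyano group. Reading across the arrow, N7-C4 forms and S9-C5 breaks. C2-C4 drops to a single bond and C5-C2 rises to a double bond. C6-S9 rises to a double bond, and N7-C6 goes from triple to double. At the transition state the reacting atoms form a ring of six atoms.

The step drawn here, read from left to right, is a [3,3]-sigmatropic rearrangement of an allylic cyanate or thiocyanate to an isocyanate or isothiocyanate.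

The forecaster reasoned that the tertiary bond S9-C5 should stretch easily. The forecaster thought that the phenyl ring should stabilise partial positive character at C4. It expected a barrier somewhat below that of an unsubstituted allylic thiocyanate. For the energy of the whole step, the forecaster reasoned that the isothiocyanate linkage would be more stable than the thiocyanate with its weak carbon-sulfur single bond. The forecaster judged that trading phenyl conjugation for a trisubstituted alkene would roughly cancel. It expected a clearly exothermic step.

To put figures on the climb, note that energies are given in electronic energy at ωB97M-V/def2-TZVP//B3LYP-D3(BJ)/def2-SVP in the gas phase and a barrier is counted from the reactant at its lowest located minimum, unless something else is named. For this rearrangement the calculation arrives at a 22.7 kcal/mol barrier in electronic energy above the reactant at its lowest located minimum at ωB97M-V/def2-TZVP//B3LYP-D3(BJ)/def2-SVP in the gas phase. The blind forecast of 24.0 kcal/mol for the barrier in electronic energy above the reactant at its lowest located minimum at ωB97M-V/def2-TZVP//B3LYP-D3(BJ)/def2-SVP in the gas phase turned out 1.3 kcal/mol too high, which counts as a hit.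

What about the place where the count starts? The minimum at the reactant end of the path is a starting point of its own. That count comes to a 22.7 kcal/mol barrier in electronic energy above the minimum at the reactant end of the path at ωB97M-V/def2-TZVP//B3LYP-D3(BJ)/def2-SVP in the gas phase.

Next comes the choice of method. Keeping the structures of the saddle point and of the minima on both sides as B3LYP-D3(BJ)/def2-SVP gave them, the barrier in electronic energy above the reactant at its lowest located minimum in the gas phase is 13.7 kcal/mol at B3LYP-D3(BJ)/def2-SVP, 13.9 kcal/mol at B3LYP/6-31G(d), 20.3 kcal/mol at ωB97X-D/6-311+G(d,p), 21.1 kcal/mol at ωB97X-D/def2-SVP and 22.7 kcal/mol at ωB97M-V/def2-TZVP. Taken one at a time, in electronic energy in the gas phase, the change from B3LYP-D3(BJ)/def2-SVP to B3LYP/6-31G(d)//B3LYP-D3(BJ)/def2-SVP moves the barrier, counted from the reactant at its lowest located minimum, by 0.2 kcal/mol: the two values count as about the same. With a different functional, in electronic energy in the gas phase, the change from B3LYP-D3(BJ)/def2-SVP to ωB97X-D/def2-SVP//B3LYP-D3(BJ)/def2-SVP raises the barrier, counted from the reactant at its lowest located minimum, by 7.4 kcal/mol. Changing the basis set as well, in electronic energy in the gas phase, the change from B3LYP-D3(BJ)/def2-SVP to ωB97X-D/6-311+G(d,p)//B3LYP-D3(BJ)/def2-SVP raises the barrier, counted from the reactant at its lowest located minimum, by 6.6 kcal/mol.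

Where does the step lead? The path ends with a reaction energy of -1.7 kcal/mol in electronic energy between the minima at the two ends of the path at ωB97M-V/def2-TZVP//B3LYP-D3(BJ)/def2-SVP in the gas phase. The step also has a reaction energy of -1.7 kcal/mol in electronic energy between the reactant and the product, each at its lowest located minimum at ωB97M-V/def2-TZVP//B3LYP-D3(BJ)/def2-SVP in the gas phase. The geometry method alone gives a reaction energy of -7.7 kcal/mol in electronic energy between the minima at the two ends of the path at B3LYP-D3(BJ)/def2-SVP in the gas phase. The blind forecast of -13.0 kcal/mol for the reaction energy in electronic energy between the reactant and the product, each at its lowest located minimum at ωB97M-V/def2-TZVP//B3LYP-D3(BJ)/def2-SVP in the gas phase turned out 11.3 kcal/mol too low.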